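`CC[C:8](=[O:1])[CH-:2][N+:7]#[C:6]CC(=O)OC`

Start with the left side as drawn. C8 carries an ethyl group and is double-bonded to O1. C8 is also joined to C2, which bears one hydrogen and the formal negative charge. C2 sits on N7, which has the formal positive charge and a triple bond to C6. C6 carries a methylene group, and that leads on to the methyl ester. So O1 and C6 are the two ends that have to meet, with C8, C2 and N7 between them.

Written out, the step is `CC[C:8](=[O:1])[CH-:2][N+:7]#[C:6]CC(=O)OC>>CC[c:8]1[o:1][c:6](CC(=O)OC)[n:7][cH:2]1`.

As drawn, from left to right, this step is a ring closure of a C-acyl nitrile ylide to an oxazole.

C6-O1 forms and closes the ring. C8-O1 drops to a single bond. C2-C8 gains double-bond character, and C6-N7 drops from a triple to a double bond. The product `CCc1cnc(CC(=O)OC)o1` has a five-membered ring, with the ethyl group on one ring carbon and the ester side chain on another.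

Three things to pin down for later. How high is the saddle point on the way to that ring? From which minimum does the count start? How far does the number move from one level of theory to the next?

Ground rules for the energies: unless something else is named, barriers are counted from the reactant at its lowest located minimum and given in electronic energy, in the gas phase, at ωB97M-V/def2-TZVP//B3LYP-D3(BJ)/def2-SVP. For this saddle point the calculation has a barrier of 1.6 kcal/mol above the reactant at its lowest located minimum, in electronic energy at ωB97M-V/def2-TZVP//B3LYP-D3(BJ)/def2-SVP in the gas phase.

Now the starting point. The reactant is a single molecule, so separated partners play no part in the count. The path has its own minimum at the reactant end. Starting there, the count comes to a barrier of 1.6 kcal/mol above the minimum at the reactant end of the path, in electronic energy at ωB97M-V/def2-TZVP//B3LYP-D3(BJ)/def2-SVP in the gas phase.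

Next, the level of theory, with the geometries left alone. One set of structures, the saddle point and the minima on both sides as optimised at B3LYP-D3(BJ)/def2-SVP, gives a barrier in electronic energy above the reactant at its lowest located minimum in the gas phase of 2.8 kcal/mol at B3LYP-D3(BJ)/def2-SVP, 2.9 kcal/mol at PBE0-D3(BJ)/def2-SVP, 2.9 kcal/mol at PBE0-D3(BJ)/def2-TZVP, 3.3 kcal/mol at ωB97X-D/def2-TZVP and 1.6 kcal/mol at ωB97M-V/def2-TZVP.

Now each shift against the level that made the geometries. Going from B3LYP-D3(BJ)/def2-SVP to PBE0-D3(BJ)/def2-SVP//B3LYP-D3(BJ)/def2-SVP, in electronic energy in the gas phase, moves the barrier, counted from the reactant at its lowest located minimum, by 0.1 kcal/mol: the two values count as about the same. Next, going from B3LYP-D3(BJ)/def2-SVP to PBE0-D3(BJ)/def2-TZVP//B3LYP-D3(BJ)/def2-SVP, in electronic energy in the gas phase, moves the barrier, counted from the reactant at its lowest located minimum, by 0.1 kcal/mol: the two values count as about the same. Lastly, going from B3LYP-D3(BJ)/def2-SVP to ωB97X-D/def2-TZVP//B3LYP-D3(BJ)/def2-SVP, in electronic energy in the gas phase, moves the barrier, counted from the reactant at its lowest located minimum, by 0.5 kcal/mol: the two values count as about the same.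

Where does the step lead? The ring closure has a reaction energy of -40.1 kcal/mol between the minima at the two ends of the path, in electronic energy at B3LYP-D3(BJ)/def2-SVP in the gas phase. It has a reaction energy of -49.1 kcal/mol between the minima at the two ends of the path, in electronic energy at ωB97M-V/def2-TZVP//B3LYP-D3(BJ)/def2-SVP in the gas phase.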